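`CC[C:1]1=[C:5](F)[C:4](=[O:8])[C:7](=[O:9])[O:6]1>>CC[C:1]([C:5](F)=[C:4]=[O:8])=[O:6].[C-:7]#[O+:9]`

`CC(C)(C)O[C:1]1=[C:5](F)[C:4](=[O:8])[C:7](=[O:9])[O:6]1>>CC(C)(C)O[C:1]([C:5](F)=[C:4]=[O:8])=[O:6].[C-:7]#[O+:9]`

As drawn, from left to right, either reaction is a loss of carbon monoxide from a furan-2,3-dione to an alpha-oxoketene.

The two structures differ at one position: C1 bears an ethyl group in the ethyl member and a tert-butoxy group, bound through its oxygen, in the tert-butoxy member. Each reactant contains a five-membered ring of four carbons and one oxygen, with two adjacent carbonyl groups. Going round the ring, the atoms run C1, C5, C4, C7, O6 and back to C1. C5-C1 is the ring double bond, fluorine stands on C5, O8 is the carbonyl oxygen on C4, and O9 is the carbonyl oxygen on C7. In both members, O6-C7 and C7-C4 break, and no new bond forms between separate atoms. C7 departs with O9 as carbon monoxide, and C7-O9 rises to a triple bond. In the open chain that remains, O6-C1 rises to a double bond, C5-C1 drops to a single bond, and C4-C5 rises to a double bond. C4 and O8 form the ketene end, and C1 becomes a ketone carbon in the ethyl member and an ester carbon in the tert-butoxy member. The varied group stays attached to C1, which is bonded to O6, an atom of the breaking bond O6-C7.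

The barriers are given in electronic energy, in the gas phase; the zero of both barriers is the reactant at its lowest located minimum; the geometries come from B3LYP-D3(BJ)/def2-SVP for both levels; gaps of 1.0 kcal/mol or less are left uncalled. For the ethyl member the barrier at B3LYP-D3(BJ)/def2-SVP is 31.8 kcal/mol, for the tert-butoxy member it is 22.0 kcal/mol; between the two lies a gap of 9.8 kcal/mol, the tert-butoxy member being the lower. The barriers at B3LYP-D3(BJ)/def2-TZVP are 28.2 kcal/mol for the ethyl member and 18.9 kcal/mol for the tert-butoxy member; the gap is 9.3 kcal/mol, and the lower barrier is the tert-butoxy member's. Between B3LYP-D3(BJ)/def2-SVP and B3LYP-D3(BJ)/def2-TZVP the two barriers move by -3.6 kcal/mol (the ethyl member) and -3.1 kcal/mol (the tert-butoxy member); with its sign, as the tert-butoxy member's barrier less the ethyl member's, the gap reads -9.8 kcal/mol and then -9.3 kcal/mol: a move of 0.5 kcal/mol. With 345 pairs of 238 reactions of this class counted, the sizes of the moves have these medians: 3.4 kcal/mol for a barrier, 0.2 kcal/mol for a gap; for eight of ten gaps the move is 0.7 kcal/mol or less; where the gap is called at B3LYP-D3(BJ)/def2-SVP, in 196 pairs, the order holds at B3LYP-D3(BJ)/def2-TZVP in 179, turns in none and is too close to call in 17; this pair is among those counted. Where a further pair of the class comes in, the estimate of the gap at B3LYP-D3(BJ)/def2-TZVP is the gap at B3LYP-D3(BJ)/def2-SVP, to within 0.7 kcal/mol in eight cases of ten; against a gap's 0.2 kcal/mol, a barrier's own median move is 3.4 kcal/mol: twice as much or more; what is counted is what the change of level does to a pair's gap, not the error of either level. With 0.5 kcal/mol, the move of this pair's gap lies within the allowance of 0.7 kcal/mol; the pair's order holds: the tert-butoxy member has the lower barrier at B3LYP-D3(BJ)/def2-SVP and at B3LYP-D3(BJ)/def2-TZVP.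

How often such an estimate holds was counted on some computed cases of the class; for further cases it may hold less often.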